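`C[C@:5]1(c2ccccc2)[CH:6]=[CH:9][CH2:8][S:3]1(=O)=O`

The bonds C5-S3, C8-S3, C5-C6, C6-C9 and C9-C8 are the ones at issue in `C[C@:5]1(c2ccccc2)[CH:6]=[CH:9][CH2:8][S:3]1(=O)=O>>C/[C:5](c1ccccc1)=[CH:6]\[CH:9]=[CH2:8].O=[S:3]=O`. The step drawn here, read from left to right, is a cheletropic loss of sulfur dioxide from a 3-sulfolene to a diene. The reactant, `C[C@:5]1(c2ccccc2)[CH:6]=[CH:9][CH2:8][S:3]1(=O)=O`, is a five-membered ring of one sulfur and four carbon atoms. Read around the ring from C5, the atoms run C5, C6, C9, C8, S3 and back to C5. S3 is the sulfur of a sulfone group: it carries two oxygen atoms, each drawn with a double bond, and its two remaining bonds run to the ring carbons C5 and C8. C6 and C9 are the alkene carbons of the ring, joined by a double bond and each bearing one hydrogen. C5 is a quaternary carbon. It bears a methyl group and a phenyl group beside its ring bonds to S3 and C6, and it is a stereocentre as drawn. C8 is a methylene carbon, bonded to S3 and C9. The two carbons on sulfur thus carry different groups: methyl and phenyl on C5, two hydrogens on C8.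

Two bonds break in this step, C5-S3 and C8-S3, and S3 leaves the ring with both its oxygen atoms as sulfur dioxide, `O=S=O`. The sulfur-oxygen bonds are drawn double on both sides. Among the carbon atoms, C5-C6 rises to a double bond, C9-C8 rises to a double bond, and C6-C9 drops to a single bond. The four carbons C5, C6, C9 and C8 then make up the open chain of the diene `[CH2:8]=[CH:9]/[CH:6]=[C:5](\C)c1ccccc1`, in which the double bonds C5-C6 and C9-C8 are linked through the single bond C6-C9. C5 keeps its methyl and phenyl groups, and as an alkene carbon with three neighbours it is no longer a stereocentre. The phenyl ring thus stands directly on one end of the diene. C6 and C9 each keep their one hydrogen. C8 ends as the terminal methylene group of the chain.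

Counted from the minimum at the reactant end of the path, the energies are electronic, at B3LYP-D3(BJ)/def2-SVP in the gas phase; how far a bond has come is measured by the share made of its change in Wiberg bond order from end to end of the path. The barrier comes to 17.6 kcal/mol, the reaction energy to -1.5 kcal/mol. The saddle point in numbers: C5-S3 2.46 Å (bond order 0.25) and C8-S3 2.27 Å (bond order 0.37). 58%: so far, on the mean, the two breaking bonds have come at the saddle point; over 408 steps of the class, computed alike, the median is 54%, and the middle eight tenths run from 50% to 58%: this step lies at the upper edge of that span. Of these steps the half with a reaction energy of +1.1 kcal/mol or under has its saddle points at a median of 54%, the other half at 55%: in this class the two halves do not part clearly; this step is of the half with the lower reaction energies. Beside two other classes computed alike, from the most downhill on, each with its median reaction energy and the median of how far the bonds have come at its saddle points: 67 steps of the kind a diimide reduction of an alkyne: -89.5 kcal/mol, 15%; 53 steps of the kind a [2+2] cycloaddition of a ketene with an alkene to a cyclobutanone: -28.4 kcal/mol, 41%; this step's own class, 408 steps: +1.1 kcal/mol, 54%. With the geometries unchanged, a better level, ωB97M-V/def2-TZVP, gives this step a barrier of 32.1 kcal/mol and a reaction energy of +11.3 kcal/mol. In electronic energy the step is therefore uphill, not downhill. At ωB97M-V/def2-TZVP the median reaction energy for this step's class would be about +14 kcal/mol in place of +1.1 kcal/mol.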